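`C[N-:1][N+:7]#[C:2]c1ccc([N+](=O)[O-])cc1.[CH2:6]=[CH2:8]`

Two bonds have to be made, C2-C6 and N1-C8, and we write the whole step on the board to see where they go: `C[N-:1][N+:7]#[C:2]c1ccc([N+](=O)[O-])cc1.[CH2:6]=[CH2:8]>>C[N:1]1[N:7]=[C:2](c2ccc([N+](=O)[O-])cc2)[CH2:6][CH2:8]1`. The step drawn here, read from left to right, is a 1,3-dipolar cycloaddition of a nitrile imine to an alkene. Partner A is `C[N-:1][N+:7]#[C:2]c1ccc([N+](=O)[O-])cc1`, which bears N1, C2 and N7, and partner B is `[CH2:6]=[CH2:8]`, which bears C6 and C8.

Let us walk round the structures. On the left, N1 carries a methyl group and a formal negative charge, and N7 carries the formal positive charge. C2 bears a para-nitrophenyl group. C6 and C8 are plain methylene ends with no substituent on either. Nothing in the drawing comes apart outright, but C2-N7 is drawn triple on the left and double on the right, and C6-C8 drops to a single bond. On the right, N1, N7, C2, C6 and C8 make up a ring of five atoms.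

That leaves us with some open questions. How long are C2-C6 and N1-C8 at the transition state? Do they grow in equal measure? Where does the transition state lie between the two ends? Which partner gives electrons to which, and who pays for the bending?

We start with the geometry. The optimised structure has C2-C6 at 2.39 Å and N1-C8 at 2.46 Å at the transition state. For comparison, the finished ring has C2-C6 at 1.52 Å at the product end of the path and N1-C8 at 1.47 Å.

To say how far each bond has come, we need a measure. Bond orders are Wiberg bond orders in the IAO basis and charges are IAO charges. C2-C6 stands at 22% of its change in bond order at the transition state, and N1-C8 stands at 19% of its change in bond order. At the transition state, C2-C6 and N1-C8 are about equally far along. Among the bonds already present, the structure has C2-N7 with a bond order of 2.01 at the transition state, C6-C8 with a bond order of 1.77 and N1-N7 with a bond order of 1.49. The saddle point is early, and along the path the bonds change in one stage.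

Energies come next. What follows is free energy (harmonic, 1 M) at B3LYP-D3(BJ)/def2-SVP in the gas phase, with each barrier counted from the complex of the two partners, wherever nothing else is named.

Which way do the electrons go? We can look at the frontier orbitals of the two partners. The gap from the HOMO of partner A to the LUMO of partner B at B3LYP-D3(BJ)/def2-SVP, 6.1 eV, is larger than the gap from the HOMO of partner B to the LUMO of partner A at B3LYP-D3(BJ)/def2-SVP, 4.8 eV. The charges on the bonding atoms give us a second look at that question. N1 carries -0.28 e on N1 at the reactant end of the path and -0.19 e on N1 at the transition state. C6 carries -0.28 e on C6 at the reactant end of the path and -0.30 e on C6 at the transition state.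

What does it cost to bend each partner into shape? The electronic distortion energy of partner A at B3LYP-D3(BJ)/def2-SVP in the gas phase, 9.6 kcal/mol, is larger than that of partner B, 1.9 kcal/mol. The calculation also finds an electronic interaction energy of -10.0 kcal/mol between the two distorted partners at the transition state at B3LYP-D3(BJ)/def2-SVP in the gas phase.

How high is the pass, then? Level after level on the same structures (the saddle point and the minima on both sides, from B3LYP-D3(BJ)/def2-SVP), the barrier in free energy (harmonic, 1 M) above the complex of the two partners in the gas phase reads 11.4 kcal/mol at B3LYP-D3(BJ)/def2-SVP, 11.2 kcal/mol at PBE0-D3(BJ)/def2-SVP, 11.5 kcal/mol at PBE0-D3(BJ)/def2-TZVP and 13.1 kcal/mol at ωB97X-D/6-311+G(d,p).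

And where does the step end? The path closes with a reaction energy of -53.8 kcal/mol at B3LYP-D3(BJ)/def2-SVP in the gas phase, in free energy (harmonic, 1 M), between the minima at the two ends of the path.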